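`Cl[C@H:7]1[CH2:6][C:1](c2ccccc2)=[N:4]1>>Cl/[CH:7]=[N:4]/[C:1](c1ccccc1)=[CH2:6]`

`FC(F)(F)O[C@H:7]1[CH2:6][C:1](c2ccccc2)=[N:4]1>>FC(F)(F)O/[CH:7]=[N:4]/[C:1](c1ccccc1)=[CH2:6]`

Read from left to right, both reactions drawn here are of one class: each is a four-electron ring opening of a 1-azetine.

The single change between the two structures is the group on C7: a chlorine atom in the chloro member, a trifluoromethoxy group joined through its oxygen atom in the trifluoromethoxy member. Each reactant is a four-membered ring of three carbons and one nitrogen, with a phenyl substituent on the carbon of the ring's carbon-nitrogen double bond. Going round the ring, C1 carries the phenyl group and is double-bonded to N4, N4 is bonded to C7, C7 to the methylene carbon C6, and C6 back to C1. C7 also bears one hydrogen and is a stereocentre. In both members the ring opens at C6-C7, the one bond drawn as breaking, and no bond forms between atoms that were apart. C6-C1 rises to a double bond, N4-C7 rises to a double bond, and C1-N4 drops to a single bond. The varied group sits directly on C7, an atom at one end of the breaking bond and a neighbour of N4. Each product is an open chain running from C6 through C1 and N4 to C7: the terminal methylene carbon C6 is double-bonded to C1, which keeps the phenyl group, and N4 is double-bonded to C7, which keeps its hydrogen and the chlorine atom or the trifluoromethoxy group.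

The numbers compared are electronic energies in the gas phase; which barrier is the lower is said only for gaps over 1.0 kcal/mol; the zero of both barriers is the reactant at its lowest located minimum; one set of geometries, from B3LYP-D3(BJ)/def2-SVP, serves both levels. For the chloro member the barrier at B3LYP/def2-SVP is 30.0 kcal/mol, for the trifluoromethoxy member it is 28.0 kcal/mol; the trifluoromethoxy member's is the lower by 2.0 kcal/mol. At B3LYP-D3(BJ)/def2-SVP the barrier is 29.7 kcal/mol for the chloro member and 27.1 kcal/mol for the trifluoromethoxy member: the two lie 2.6 kcal/mol apart, and the trifluoromethoxy member has the lower barrier. Going from B3LYP/def2-SVP to B3LYP-D3(BJ)/def2-SVP, the barrier of the chloro member moves by -0.3 kcal/mol, that of the trifluoromethoxy member by -0.9 kcal/mol; the gap between the two, counted as the trifluoromethoxy member's barrier less the chloro member's, changes from -2.0 kcal/mol to -2.6 kcal/mol, by 0.6 kcal/mol. Over 399 counted pairs, made of 336 reactions of this class, the sizes of the moves have these medians: 0.3 kcal/mol for a barrier, 0.2 kcal/mol for a gap; for eight of ten gaps the move is 0.8 kcal/mol or less; counted over the 266 pairs whose gap is called at B3LYP/def2-SVP: the same order at B3LYP-D3(BJ)/def2-SVP in 254, the other order in none, too close to call in 12; this pair is among those counted. Where a further pair of the class comes in, the gap at B3LYP/def2-SVP stands for the gap at B3LYP-D3(BJ)/def2-SVP, give or take 0.8 kcal/mol in eight cases of ten; the barriers themselves move somewhat further: 0.3 kcal/mol in the median against 0.2 kcal/mol, less than twice as far; these numbers leave aside how near either level comes to the truth. This pair's own move of the gap, 0.6 kcal/mol, lies within the 0.8 kcal/mol that covers eight cases of ten; and the order stands: the lower barrier is the trifluoromethoxy member's at B3LYP/def2-SVP and at B3LYP-D3(BJ)/def2-SVP.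

How often such an estimate holds was counted on some computed cases of the class; for further cases it may hold less often.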